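Which bonds change between the labelled atoms in `CC(C)/[CH:6]=[S+:3]/[O-:7].C1CC([CH:9]=[CH2:2])C1>>CC(C)[C@@H:6]1[S:3][O:7][C@H:9](C2CCC2)[CH2:2]1`, and what does the calculation give for the barrier of this step?

On the sulfine, C6 carries an isopropyl group and one hydrogen; on the alkene, C9 carries a cyclobutyl group and one hydrogen, and its neighbour C2 is a methylene end. As drawn, from left to right, this step is a 1,3-dipolar cycloaddition of a sulfine (a thiocarbonyl oxide) to an alkene. This sulfine has two forms, and this step starts from the one with the larger group on carbon across from the oxygen; its barrier and reaction energy count from that form alone.

In the sulfine, C6 is double-bonded to S3, which bears a positive formal charge, and S3 is bonded to O7, which bears a negative one. The double bond of the alkene joins C9 to C2. Two bonds form: C6-C2 joins the methylene end to the isopropyl-bearing carbon, and O7-C9 joins the oxygen to the cyclobutyl-bearing carbon. C6-S3 drops to a single bond, and C2-C9 drops to a single bond. Both formal charges are gone in the product. That product is a five-membered ring running C6, S3, O7, C9, C2. C6 and C9 are stereocentres there, each with one configuration drawn.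

The structures are the gas-phase ones throughout, and a solvent model is laid on them in single-point calculations; barriers are told in electronic energy, at B3LYP-D3(BJ)/def2-SVP; a barrier is counted from the separated molecules. This step's barrier stands at 6.7 kcal/mol in the gas phase and at 8.2 kcal/mol in a conductor-like polarizable continuum model of acetonitrile: the change of medium shifts the barrier by +1.5 kcal/mol. Among the steps counted for the class, 492 in all, the median of the shifts is +2.5 kcal/mol, and +1.2 kcal/mol to +3.6 kcal/mol is the span of eight in ten; this step, itself counted, lies within that span. As for a further step of this class, its barrier in the gas phase plus 2.5 kcal/mol stands for the one in the conductor-like model of acetonitrile, in most cases within 1.3 kcal/mol, the farthest that the span runs from its median; the margin speaks of the shift alone and leaves open whether the continuum model is right; more than half of the median shift is margin here (1.3 kcal/mol of 2.5 kcal/mol): the direction carries to a further step, the size much less so. Taking this step as the case, 6.7 kcal/mol plus 2.5 kcal/mol is 9.2 kcal/mol; the calculation in the conductor-like model of acetonitrile gives 8.2 kcal/mol; the gap, 1.0 kcal/mol, lies inside the margin; with nothing added the gap would be 1.5 kcal/mol.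

How often such an estimate holds was counted on some computed cases of the class; for further cases it may hold less often.

The def2-SVP basis is too small for the bonds of oxidised sulfur. This step's gas-phase barrier is better taken from ωB97M-V/def2-TZVP, which on the same geometries gives 17.7 kcal/mol.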